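Let us start with what is drawn. The dipole `COC(=O)[C:7](C)=[N+:6]=[N-:4]` carries a methyl group and a methyl ester on C7, and C7 is joined through N6 to the terminal N4. The alkyne `[CH:8]#[C:2]C(F)(F)F` has a trifluoromethyl group on C2 and a lone hydrogen on C8. In the step C7-C8 forms and N4-C2 forms, so a ring closes, and the product `COC(=O)[C@@:7]1(C)[CH:8]=[C:2](C(F)(F)F)[N:4]=[N:6]1` has C7 as a carbon with four different neighbours. The reacting atoms at the saddle point make a ring of five atoms, with the ester carbonyl group turned s-trans to the reacting C7-N6 double bond.

What would one guess from that alone? The forecaster reasoned that the ester pulls density from C7 and should push the barrier up somewhat. It thought that the trifluoromethyl group should make the alkyne a good partner for C7. The forecaster judged that the quaternary centre and the methyl group would add some cost. For the reaction energy, the forecaster argued that two pi bonds become two sigma bonds, but that the saturated C7 should keep the driving force moderate.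

Now we need a convention: barriers are counted from the separated molecules; unless something else is named they are given in electronic energy, in the gas phase, at ωB97M-V/def2-TZVP//B3LYP-D3(BJ)/def2-SVP. For this saddle point we write down a barrier in electronic energy above the separated molecules at ωB97M-V/def2-TZVP//B3LYP-D3(BJ)/def2-SVP in the gas phase that comes to 12.6 kcal/mol. On the height of the climb, the blind forecast of 21.0 kcal/mol for the barrier in electronic energy above the separated molecules at ωB97M-V/def2-TZVP//B3LYP-D3(BJ)/def2-SVP in the gas phase came out 8.4 kcal/mol too high. The other side of the step comes with a -53.1 kcal/mol reaction energy in electronic energy between the separate, relaxed molecules of the two sides at ωB97M-V/def2-TZVP//B3LYP-D3(BJ)/def2-SVP in the gas phase. The blind forecast of -35.0 kcal/mol for the reaction energy in electronic energy between the separate, relaxed molecules of the two sides at ωB97M-V/def2-TZVP//B3LYP-D3(BJ)/def2-SVP in the gas phase came out 18.1 kcal/mol too high.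

Next we walk through the kinds of energy. With vibrations included, going from electronic energy to electronic energy with zero-point energy at B3LYP-D3(BJ)/def2-SVP in the gas phase moves the barrier, counted from the separated molecules, by 0.7 kcal/mol, which counts as about the same. The enthalpy of activation is the difference in enthalpy between the saddle point and the starting molecules, thermal terms included. Here going from electronic energy to enthalpy at B3LYP-D3(BJ)/def2-SVP in the gas phase moves the barrier, counted from the separated molecules, by 0.4 kcal/mol, which counts as about the same. For the free energy, going from electronic energy to free energy (harmonic, 1 atm) at B3LYP-D3(BJ)/def2-SVP in the gas phase raises the barrier, counted from the separated molecules, by 12.8 kcal/mol. With the low modes treated after Grimme, going from electronic energy to free energy (low modes after Grimme, 1 atm) at B3LYP-D3(BJ)/def2-SVP in the gas phase raises the barrier, counted from the separated molecules, by 13.8 kcal/mol. Changing the standard state as well, we arrive at a barrier in free energy (low modes after Grimme, 1 M) above the separated molecules at ωB97M-V/def2-TZVP//B3LYP-D3(BJ)/def2-SVP in the gas phase that comes to 24.5 kcal/mol.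

Then the levels: on the geometries optimised at B3LYP-D3(BJ)/def2-SVP, the saddle point's and those of the minima on both sides, the barrier in electronic energy above the separated molecules in the gas phase comes to 9.6 kcal/mol at B3LYP-D3(BJ)/def2-SVP, 8.6 kcal/mol at B3LYP-D3(BJ)/6-31G(d), 13.3 kcal/mol at ωB97X-D/6-311+G(d,p) and 12.6 kcal/mol at ωB97M-V/def2-TZVP. Against the geometry's own level, going from B3LYP-D3(BJ)/def2-SVP to ωB97X-D/6-311+G(d,p)//B3LYP-D3(BJ)/def2-SVP, in electronic energy in the gas phase, raises the barrier, counted from the separated molecules, by 3.6 kcal/mol.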